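A: Begin with what the forecaster could see. It had the drawn reactant `C=[C:2]([CH:4]=O)O[C:9](N)=[O:6]`, the drawn product `C=C1OC1(N)OC=O`, the list of bonds that change, and the method. It had no energy, no length and no bond order from the calculation.

B: Then read the drawings for me.

A: In the reactant, C2 carries a methylene group, the formyl carbon C4 and the oxygen that leads on to the carbamate carbon C9. O6 is the carbonyl oxygen on C9. In the product, the formyl group sits on O6, and C2, the bridging oxygen and C9 make a three-membered ring.

B: Which bonds does that take?

A: C2-C4 breaks. C4-O6 forms. C9-C2 forms. C9-O6 drops to a single bond. The four labelled atoms C2, C4, O6 and C9 make up the reacting ring.

B: How did the forecaster argue toward a barrier?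

A: The forecaster judged the formyl group a poor migrating group for a shift of this kind. It reasoned that the carbamate would give up its carbonyl character. It expected a product of high energy, with an amino group and a formyloxy group on the same carbon of a small ring. A very costly step was expected from three bond changes in a compact arrangement.

B: And the look of the transition state?

A: The forecaster reasoned that a step so costly in energy should have a late, product-like transition state. The forming bonds should then already be fairly short and C2-C4 clearly stretched. It pictured the contact of C4 with O6 as elongated but bonding. The ring-closing bond was expected to be somewhat the longer of the two, since the forecaster thought that ring closure would trail the acyl transfer.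

B: Now the geometry of the saddle point. What of the ring closure?

A: The optimised structure has a C9-C2 distance of 1.79 Å at the transition state. For this contact, the forecast of 2.05 Å for C9-C2 was 0.26 Å too long.

B: And the acyl transfer?

A: There the calculation finds a C4-O6 distance of 1.57 Å. The forecast of 1.95 Å for C4-O6 was 0.38 Å too long.

B: And the bond that goes?

A: It starts with a C2-C4 distance of 1.50 Å at the reactant end of the path and reaches a C2-C4 distance of 2.10 Å at the transition state.

B: How high is the climb? Give the convention beforehand.

A: Here energies are given in electronic energy at ωB97M-V/def2-TZVP//B3LYP-D3(BJ)/def2-SVP in the gas phase, unless something else is named, and a barrier is counted from the minimum at the reactant end of the path. The step has a barrier in electronic energy above the minimum at the reactant end of the path at ωB97M-V/def2-TZVP//B3LYP-D3(BJ)/def2-SVP in the gas phase that comes to 82.8 kcal/mol. On the height, the blind forecast of 58.0 kcal/mol for the barrier in electronic energy above the minimum at the reactant end of the path at ωB97M-V/def2-TZVP//B3LYP-D3(BJ)/def2-SVP in the gas phase was 24.8 kcal/mol too low.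

B: How far along are the bonds at the top?

A: A word on the measure: the charges are IAO charges and the bond orders are of Wiberg's kind, in the IAO basis, at B3LYP-D3(BJ)/def2-SVP. By it, C9-C2 stands at 39% of its change in bond order at the transition state, and C4-O6 stands at 59% of its change in bond order. Further, C2-C4 stands at 67% of its change in bond order.

B: And the average over these bonds?

A: On average the three forming and breaking bonds stand at 55% of their change in bond order. As to where the saddle point lies, the blind forecast that the transition state would be late does not hold: the saddle point is central.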